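`O=c1o[cH:1][c:3](-c2ccccc2)[cH:4][cH:5]1.FC(F)(F)[C:6]#[CH:9]>>O=C1O[C@@H:1]2[C:3](c3ccccc3)=[CH:4][C@H:5]1[C:6](C(F)(F)F)=[CH:9]2`

`O=c1o[cH:1][c:3](-c2ccccc2)[cH:4][cH:5]1.CS[C:6]#[CH:9]>>CS[C:6]1=[CH:9][C@@H:1]2OC(=O)[C@H:5]1[CH:4]=[C:3]2c1ccccc1`

The pair shown is made of two reactions of a single class: from left to right as drawn, a Diels-Alder reaction of a 2-pyrone with an alkyne each time.

Both reactions start from one pyrone, with the phenyl group on C3, C1 bonded to the ring oxygen and C5 bonded to the carbonyl carbon, and both use a terminal alkyne, with the varied group on C6 and hydrogen on C9. On the left-hand side of the trifluoromethyl member and of the methylthio member stand these two separate molecules; on the right-hand side of each stands one bridged bicyclic lactone. The right-hand side has two bonds that the left-hand side lacks, C5-C6 and C1-C9, each joining a pyrone carbon to an alkyne carbon. No connection between two atoms is gone. What is lost is multiple bonding: C6-C9, triple on the left, is a double bond on the right; C3-C1 drops to a single bond, and so does C5-C4, while C4-C3 rises to a double bond. The ring oxygen and the carbonyl carbon span C1 and C5 as a bridge on the right. The one change between the members is the group on C6: a trifluoromethyl group in the trifluoromethyl member, and a methylthio group, bonded through sulfur, in the methylthio member. On each side it sits directly on C6, an atom whose bonds change: on the left an alkyne carbon, on the right a ring carbon of the new double bond. One bond along from C6 lies C9 on both sides and, on the right, C5.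

One definition serves both members: right-hand side less left-hand side, taken between the separate, relaxed molecules of the two sides; the four numbers rest on the structures optimised at B3LYP-D3(BJ)/def2-SVP; neither the kind of energy nor the medium changes: each number is an electronic reaction energy in the gas phase; lower means more negative or less positive, and a lower member is named only where the two differ by more than 1.0 kcal/mol.

The reaction energies at B3LYP-D3(BJ)/def2-SVP are -46.4 kcal/mol (the trifluoromethyl member) and -42.3 kcal/mol (the methylthio member); the trifluoromethyl member's reaction energy is the lower of the two, by 4.1 kcal/mol.

Taken at ωB97M-V/def2-TZVP, the reaction energy is -47.9 kcal/mol in the trifluoromethyl member's case and -43.4 kcal/mol in the methylthio member's, so that the trifluoromethyl member lies 4.5 kcal/mol lower.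

Subtracting the trifluoromethyl member's reaction energy from the methylthio member's gives the energy of a formal exchange: the methylthio member's reaction forwards, the trifluoromethyl member's backwards.

The step from B3LYP-D3(BJ)/def2-SVP to ωB97M-V/def2-TZVP changes the reaction energy of the trifluoromethyl member by -1.5 kcal/mol and that of the methylthio member by -1.1 kcal/mol; the difference between the two changes by 0.4 kcal/mol, from +4.1 kcal/mol to +4.5 kcal/mol.

For 533 pairs from 315 reactions of the class, signs aside, the median is 1.9 kcal/mol for a reaction energy's shift and 0.4 kcal/mol for a difference's change, and 0.9 kcal/mol bounds the change in eight pairs out of ten; of 414 pairs with a lower member at B3LYP-D3(BJ)/def2-SVP, that member is still the lower at ωB97M-V/def2-TZVP in 391, the other one in none, and the call is too close in 23; this pair was itself counted.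

If the pair is a new one of this class, no correction is applied: the difference at B3LYP-D3(BJ)/def2-SVP is taken over at ωB97M-V/def2-TZVP, and eight times out of ten that misses by 0.9 kcal/mol or less; the ranking is kept in 391 of 414 ranked pairs; single reaction energies are shifted at least twice as much, 1.9 kcal/mol against 0.4 kcal/mol in the median; the counts compare one setting with the other and give no verdict on either level.

The rule, applied to this pair, misses by 0.4 kcal/mol, within the 0.9 kcal/mol allowed; and the trifluoromethyl member keeps the lower reaction energy from B3LYP-D3(BJ)/def2-SVP to ωB97M-V/def2-TZVP.

How often such an estimate holds was counted on some computed cases of the class; for further cases it may hold less often.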